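The one bond that has to break in `C[Si](C)(C)[C:3]1=[CH:8][S:2][C@H:5]1C>>C[Si](C)(C)/[C:3](=[CH:5]\C)[CH:8]=[S:2]` is S2-C5, and no bond forms between atoms that were apart. In the reactant, C3, C8, S2 and C5 make up a four-membered ring. C3 carries the trimethylsilyl group, C5 carries the methyl group, and C3 and C8 share the double bond.

What else must change once S2-C5 is gone? C3-C5 rises to a double bond, S2-C8 rises to a double bond, and C8-C3 drops to a single bond. The ring has become an open chain, with sulfur at one end. The step drawn here, read from left to right, is a four-electron ring opening of a 2H-thiete.

The saddle point and the minima on both sides were optimised at B3LYP-D3(BJ)/def2-SVP in the gas phase. Every other level here is a single point on those geometries. Two questions are open. How high is the barrier to this opening at each level? And does the chain lie below or above the ring?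

Energies are given in electronic energy at B3LYP-D3(BJ)/def2-SVP in the gas phase and a barrier is counted from the reactant at its lowest located minimum, unless something else is named. For the level of the optimisation, the calculation gives a barrier that comes to 20.6 kcal/mol above the reactant at its lowest located minimum, in electronic energy at B3LYP-D3(BJ)/def2-SVP in the gas phase.

What do the single points give? The first of them yields a barrier that comes to 20.9 kcal/mol above the reactant at its lowest located minimum, in electronic energy at B3LYP/def2-SVP//B3LYP-D3(BJ)/def2-SVP in the gas phase. Moving to another functional family, the calculation arrives at a barrier that comes to 24.4 kcal/mol above the reactant at its lowest located minimum, in electronic energy at PBE0-D3(BJ)/def2-SVP//B3LYP-D3(BJ)/def2-SVP in the gas phase. The next single point brings a barrier that comes to 25.2 kcal/mol above the reactant at its lowest located minimum, in electronic energy at ωB97X-D/6-311+G(d,p)//B3LYP-D3(BJ)/def2-SVP in the gas phase. The remaining one comes to a barrier that comes to 26.4 kcal/mol above the reactant at its lowest located minimum, in electronic energy at ωB97M-V/def2-TZVP//B3LYP-D3(BJ)/def2-SVP in the gas phase.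

Now the two ends of the step, ring against chain. The optimisation level places them at a -2.7 kcal/mol reaction energy between the reactant and the product, each at its lowest located minimum, in electronic energy at B3LYP-D3(BJ)/def2-SVP in the gas phase. The first single point gives a -2.3 kcal/mol reaction energy between the reactant and the product, each at its lowest located minimum, in electronic energy at B3LYP/def2-SVP//B3LYP-D3(BJ)/def2-SVP in the gas phase. The next computed value is a 2.0 kcal/mol reaction energy between the reactant and the product, each at its lowest located minimum, in electronic energy at PBE0-D3(BJ)/def2-SVP//B3LYP-D3(BJ)/def2-SVP in the gas phase. Then comes a 1.2 kcal/mol reaction energy between the reactant and the product, each at its lowest located minimum, in electronic energy at ωB97X-D/6-311+G(d,p)//B3LYP-D3(BJ)/def2-SVP in the gas phase. The series closes with a 2.8 kcal/mol reaction energy between the reactant and the product, each at its lowest located minimum, in electronic energy at ωB97M-V/def2-TZVP//B3LYP-D3(BJ)/def2-SVP in the gas phase.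

How far does each barrier stand from the one at the level of the optimisation? Take the dispersion term on its own: at B3LYP-D3(BJ)/def2-SVP, in electronic energy, the D3(BJ) dispersion term moves the barrier, counted from the reactant at its lowest located minimum, by 0.3 kcal/mol: the two values count as about the same. For the next level in the series, with B3LYP-D3(BJ)/def2-SVP as the reference, PBE0-D3(BJ)/def2-SVP//B3LYP-D3(BJ)/def2-SVP gives a barrier, counted from the reactant at its lowest located minimum, that is 3.8 kcal/mol higher, in electronic energy in the gas phase. Turning to the following one, with B3LYP-D3(BJ)/def2-SVP as the reference, ωB97X-D/6-311+G(d,p)//B3LYP-D3(BJ)/def2-SVP gives a barrier, counted from the reactant at its lowest located minimum, that is 4.6 kcal/mol higher, in electronic energy in the gas phase. And for the remaining level, with B3LYP-D3(BJ)/def2-SVP as the reference, ωB97M-V/def2-TZVP//B3LYP-D3(BJ)/def2-SVP gives a barrier, counted from the reactant at its lowest located minimum, that is 5.8 kcal/mol higher, in electronic energy in the gas phase.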